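A methyl group on a positively charged nitrogen and a single hydrogen on a negatively charged carbon mark the reacting atoms in `[H]/[C-:3]=C(\N)[N+:6](=C)[CH3:1]>>C=[N:6]/C(N)=[CH:3]\[CH3:1]`. A carbon-carbon bond forms and a carbon-nitrogen bond breaks: this step and the other members of its class, steps that start from one molecule, taken from a public data set and computed anew, share this pattern of bonds. In the steps of one class the same bonds change and the same ones share an atom; the members have at most 10 non-hydrogen atoms. The reactant is an open chain with no net charge: the negative formal charge stands on C3 and the positive one on N6. N6 bears three groups: the methyl carbon C1, a methylene end joined by a double bond, and the central carbon of the chain. That central carbon also bears an amino group and is joined to C3 by a double bond, so C3 and N6 are linked through one atom. Two bonds change, both at the methyl carbon C1, which changes its attachment from N6 to C3: C1-N6 breaks and C1-C3 forms. The product is an uncharged azadiene: the new bond gives C3 a methyl group beside its hydrogen, and N6, now neutral, bears the methylene end and the central carbon. Measured from the minimum at the reactant end of the path, the two barriers share one level, B3LYP-D3(BJ)/def2-SVP in the gas phase, which also gave geometries and harmonic frequencies; in this class one molecule passes through the saddle point. A barrier with zero-point energy is the electronic barrier plus the change in the energy that vibrations retain at absolute zero. With zero-point energy the barrier of this step reads 37.0 kcal/mol, in electronic energy 39.3 kcal/mol: they differ by the correction, -2.3 kcal/mol. The class is counted over 135 steps: their median correction is -1.7 kcal/mol, and four in five of them fall between -2.8 kcal/mol and -1.0 kcal/mol; the step told here lies inside that range. Taking 1.7 kcal/mol off the electronic barrier of each of these steps gave the one with zero-point energy to within 1.1 kcal/mol in at least four cases in five: the margin to keep. Here: 37.6 kcal/mol with the median correction, 37.0 kcal/mol by the calculation: 0.6 kcal/mol apart, inside the margin.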